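What does swapping the hydrogen on an oxygen for a methyl group do to the barrier of this ring closure? To judge that, the reaction has to be pinned down exactly. One partner, `C[N-][N+]#CC(F)(F)F`, stays fixed throughout. The other is an alkyne in two versions: `CC#CCO`, the hydroxymethyl member, and `CC#CCOC`, the methoxymethyl member. For the hydroxymethyl member the labelled reaction is `C[N-:4][N+:2]#[C:3]C(F)(F)F.C[C:8]#[C:1]CO>>C[n:4]1[n:2][c:3](C(F)(F)F)[c:8](C)[c:1]1CO`; for the methoxymethyl member it is `C[N-:4][N+:2]#[C:3]C(F)(F)F.COC[C:1]#[C:8]C>>COC[c:1]1[n:4](C)[n:2][c:3](C(F)(F)F)[c:8]1C`.

Two bonds must form, C3-C8 and N4-C1. The product holds a ring of five atoms. The varied group stands on C1, an atom that gains a bond. The change itself is set back from that atom: a methylene carbon stands between C1 and the oxygen, and the hydrogen or the methyl group sits on that oxygen.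

What, then, has to be known? Does the barrier respond to a change at that position at all, and by how much? Does the bond forming at C1 look any different at the transition state? Does the bond at the other alkyne carbon respond? A sceptic takes these in turn and grants nothing in advance.

The barrier comes first, and it needs a stated convention: what follows is electronic energy at ωB97M-V/def2-TZVP on geometries from B3LYP-D3(BJ)/def2-SVP in the gas phase wherever nothing else is named, with each barrier counted from the complex of the two partners. On the barrier itself, going from the hydroxymethyl member to the methoxymethyl member raises the barrier in electronic energy above the complex of the two partners at ωB97M-V/def2-TZVP//B3LYP-D3(BJ)/def2-SVP in the gas phase by 2.2 kcal/mol, from 12.2 kcal/mol to 14.4 kcal/mol.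

An energy alone leaves the structures unseen, and the geometry of each saddle point has to be examined next. For the terms used from here on, by bond order is meant the Wiberg bond order in the IAO basis, by charge the IAO charge, at B3LYP-D3(BJ)/def2-SVP. Begin at C1, where the group stands: how long is N4-C1 in each member? The optimised structures have lengths of 2.33 Å for C3-C8 and 2.48 Å for N4-C1 at the transition state of the hydroxymethyl member, and lengths of 2.37 Å for C3-C8 and 2.45 Å for N4-C1 at the transition state of the methoxymethyl member. Set side by side, the two members are about the same in the N4-C1 distance, the charge on C3, the charge on C8 and the charge on C1, all at the transition state.

Now for C3-C8, the new bond at the alkyne carbon that carries the methyl group. Here, C3-C8 at the transition state of the methoxymethyl member, 2.37 Å, is longer than that bond at the transition state of the hydroxymethyl member, 2.33 Å.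

Lengths of two different bonds cannot simply be read against each other, so how far has each bond come within its own member? C3-C8 and N4-C1 are about equally far along at the transition state of the hydroxymethyl member, and at the transition state of the methoxymethyl member, C3-C8 and N4-C1 are about equally far along. Where on the path do these saddle points stand? In the calculation, the transition state is early in both members.

What charge does the reacting nitrogen carry? The two saddle points show a charge of -0.17 e on N4 at the transition state of the hydroxymethyl member and a charge of -0.15 e on N4 at the transition state of the methoxymethyl member.

Where does the step end? Here, the reaction energy in electronic energy between the minima at the two ends of the path at ωB97M-V/def2-TZVP//B3LYP-D3(BJ)/def2-SVP in the gas phase for the hydroxymethyl member, -111.8 kcal/mol, and that for the methoxymethyl member, -111.7 kcal/mol, are about the same.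

One question remains for the sceptic: what do the barriers look like on the method that supplied the geometries? The calculation shows a barrier for the hydroxymethyl member of 9.9 kcal/mol in electronic energy above the complex of the two partners at B3LYP-D3(BJ)/def2-SVP in the gas phase, and a barrier for the methoxymethyl member of 11.8 kcal/mol in electronic energy above the complex of the two partners at B3LYP-D3(BJ)/def2-SVP in the gas phase.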